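Study notes on one ring closure. The step as drawn: `OC[C@@H]1OC(=O)N(c2[c:7]c(c(-c3ccc(cc3)CN)cc2)OC[CH:3]=[CH2:8])C1>>c1cc(ccc1CN)-c1c2OC[CH:3][CH2:8][c:7]2c(cc1)N1C(=O)O[C@@H](CO)C1`.

C7 is the ring carbon with the open valence. It sits between the carbon that carries the allyl ether oxygen and the carbon that carries the oxazolidinone nitrogen. C3 is the inner alkene carbon, bonded to the methylene on the ether oxygen, and C8 is the terminal methylene end. The aminomethylphenyl group stands on the ring carbon next to the ether carbon. C8-C7 forms and C8-C3 becomes single. In the product the open valence is on C3.

In kind, the step is an attack of an aryl radical on an allyl group that closes a six-membered ring.

The forecaster reasoned that an aryl radical would be very reactive and that trading an alkene pi bond for a new carbon-carbon bond would release a lot of energy. Addition at an unsubstituted terminal carbon should be easy, with the alkene hardly distorted in an early transition state. The forecaster thought the tether of one oxygen and one methylene would have to bend so that C8 could reach the radical orbital at C7, and that this should add some cost. Freezing the rotations of the allyl chain should add a further free energy cost. With an early transition state the forming bond should stay long, but the ring constraint should keep it from being extremely long.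

Now the saddle point itself. The optimised structure has a C8-C7 distance of 2.31 Å in the transition state, beside C8-C3 of length 1.34 Å at the transition state. For scale, the alkene bond shows C8-C3 of length 1.32 Å at the reactant end of the path and a C8-C3 distance of 1.48 Å at the product end. The new ring bond stands at a C8-C7 distance of 1.51 Å at the path's end.

The blind forecast of 2.30 Å for C8-C7 at the saddle turned out 0.01 Å too short.

Next, the height of the step. For the energies, barriers start from the starting minimum, as gas-phase free energy (low modes after Grimme, 1 atm and 298 K).

Behind energies and coordinates stands a neural network potential, OrbMol v2.

The calculation finds a barrier of 10.1 kcal/mol. The barrier belongs to one initial conformer.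

The blind forecast of 8.0 kcal/mol for the barrier turned out 2.1 kcal/mol too low.

For the balance of the step, the computed value is a -34.6 kcal/mol reaction energy, between the two end minima. The potential was trained to match ωB97M-V/def2-TZVPD.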